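Question: for the addition of a diazo compound to a thio-substituted alkyne, how high is the barrier, how long are the two new bonds at the saddle point, and where on the path does the saddle point lie?

The forecaster could see the drawn structures, the list of bonds that change, the level and the medium; it could see no energy, no length and no bond order from the calculation. What the drawing shows is this: partner A is `COC(=O)[C:9](C#N)=[N+:2]=[N-:7]`, which bears N2, N7 and C9, and partner B is `[CH:8]#[C:5]SC`, which bears C5 and C8. The whole step is `COC(=O)[C:9](C#N)=[N+:2]=[N-:7].CS[C:5]#[CH:8]>>COC(=O)[C@:9]1(C#N)[N:2]=[N:7][C:5](SC)=[CH:8]1`. In partner A, C9 carries a methyl ester group and a cyano group and is joined to N2, which is joined to the terminal N7. In partner B, C5 carries the methylthio group and C8 carries a hydrogen. C9-C8 forms and N7-C5 forms, so a ring of five atoms closes, made of C9, N2, N7, C5 and C8. In the product `COC(=O)[C@@:9]1(C#N)[CH:8]=[C:5](SC)[N:7]=[N:2]1` the ester group and the cyano group still stand on C9, and the methylthio group still stands on C5.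

From these structures the forecaster reasoned as follows. The forecaster thought that the ester group and the cyano group would pull electron density away from C9 and, mistakenly, that this would make it the electrophilic end of partner A, whereas in a diazo compound the carbon is the nucleophilic end. It reasoned that the sulfur lone pair would push density through the triple bond onto C8. The forecaster concluded that C8 should reach for C9 readily, and it expected the contact C9-C8 to be tight at the saddle point. The forecaster judged that N7 and C5 would be of like polarity, so it expected N7-C5 to be markedly longer there. The forecaster argued that turning two pi bonds into two sigma bonds should release much energy, so the saddle point was expected to come early. The forecaster inferred that the pairing of the two partners should keep the climb from the complex small for a cycloaddition.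

Now the calculation, beginning with geometry. The reacting atoms form a ring of five atoms at the saddle point, with the ester carbonyl group s-trans to the reacting C9-N2 double bond. The optimised saddle point has a C9-C8 distance of 2.19 Å at the transition state. On that length, the forecast of 2.20 Å for C9-C8 is 0.01 Å longer than the calculated value and counts as a hit. The other contact in the same structure shows an N7-C5 distance of 2.24 Å. The forecast of 2.60 Å for N7-C5 is 0.36 Å longer than the calculated value. For scale, the finished ring has a C9-C8 distance of 1.50 Å at the product end of the path and an N7-C5 distance of 1.44 Å.

The next question is how far the bonding has come at these distances. A word on the measure is needed here: bond orders are Wiberg bond orders in the IAO basis and charges are IAO charges, at B3LYP-D3(BJ)/def2-SVP. For the two new bonds, the bond order of C9-C8 at the transition state, 0.31, and that of N7-C5, 0.29, are about the same. The bonds that give up order are found with a bond order of 1.17 for C9-N2 at the transition state, a bond order of 2.40 for C8-C5 and a bond order of 2.33 for N2-N7, whose computed order falls although it is drawn as a double bond in both partner A and the product. Expressed as progress, the two forming bonds have made 29% of their change in bond order on average. The path itself is simple: along the path the bonds change in one stage. The same analysis yields a synchronicity of 0.92 at the transition state. As to the position of the saddle point, the blind forecast that the transition state would be early holds: the transition state is early.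

Does charge flow between the two molecules on the way up? In the computed structure partner A has given up 0.03 e of charge at the transition state.

Energies come next, and their convention must be fixed: what follows is electronic energy at ωB97M-V/def2-TZVP on geometries from B3LYP-D3(BJ)/def2-SVP in the gas phase wherever nothing else is named, with each barrier counted from the complex of the two partners. The end of the path is reached with a reaction energy in electronic energy between the minima at the two ends of the path at ωB97M-V/def2-TZVP//B3LYP-D3(BJ)/def2-SVP in the gas phase that comes to -37.9 kcal/mol. What does it cost to bend each molecule into shape? The decomposition says that the 22.0 kcal/mol of electronic energy to distort partner A, the 9.5 kcal/mol of electronic energy to distort partner B and the electronic interaction energy of -17.1 kcal/mol between them add up to the barrier of 14.4 kcal/mol in electronic energy above the separated molecules at B3LYP-D3(BJ)/def2-SVP in the gas phase. Between the two molecules, the electronic distortion energy of partner A at B3LYP-D3(BJ)/def2-SVP in the gas phase, 22.0 kcal/mol, is larger than that of partner B, 9.5 kcal/mol. What remains is the height of the climb from the complex. The saddle point stands at a barrier of 23.9 kcal/mol in electronic energy above the complex of the two partners at ωB97M-V/def2-TZVP//B3LYP-D3(BJ)/def2-SVP in the gas phase. Set against this number, the blind forecast of 14.0 kcal/mol for the barrier in electronic energy above the complex of the two partners at ωB97M-V/def2-TZVP//B3LYP-D3(BJ)/def2-SVP in the gas phase lies 9.9 kcal/mol under the calculated value.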